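In the reactant `Fc1cccc([C@@H:6]([C:8]#[CH:7])[O:9][CH:3]=[CH2:5])c1` the carbon C6 carries three groups besides its hydrogen: a fluorophenyl ring, with the fluorine meta to the point of attachment, the ethynyl unit made of C8 and C7, and the ether oxygen O9. That oxygen is bonded on its other side to C3 of a vinyl group whose outer end is the methylene carbon C5. The alkyne terminus C7 bears only a hydrogen. Counting round from O9 through C6, C8, C7, C5 and C3 gives the six reacting atoms, and they form a ring of six atoms at the transition state.

The product `Fc1cccc([CH:6]=[C:8]=[CH:7][CH2:5][CH:3]=[O:9])c1` shows what has to happen. The bond C5-C7 forms and the bond O9-C6 breaks. As drawn, C3-O9 rises to a double bond, which is the aldehyde group. C6-C8 rises to a double bond as well. C5-C3 drops to a single bond. The triple bond C8-C7 becomes the second double bond of an allene, whose end C6 still carries the aryl ring.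

From the structures alone, the forecaster expected the whole exchange to pass through one cyclic arrangement with no intermediate, so that the path would run in one stage. The forecaster reasoned that the aryl ring on C6 should stabilise whatever character builds at that carbon as the carbon-oxygen bond loosens, so that O9-C6 would change before C5-C7. It reasoned that bringing the linear alkyne terminus toward C5 should add to the cost of the step. The forecaster thought that the gain of an aryl-conjugated allene and a carbonyl group should keep the transition state from being late, and it expected a central one.

Two conventions are needed to follow the path from the reactant end. For the bonds, bond orders are Wiberg bond orders in the IAO basis and charges are IAO charges. For the energies, unless something else is named, an energy here is an electronic energy at B3LYP-D3(BJ)/def2-SVP in the gas phase, and a barrier is counted from the minimum at the reactant end of the path.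

The place to begin is the opening of the stretch, with an eye on the distance between the two carbon termini and on the ether bond at C6: 4% into the stretch of the path in which the bonds change, the electronic energy at B3LYP-D3(BJ)/def2-SVP in the gas phase stands at 12.6 kcal/mol above the minimum at the reactant end of the path; C5-C7 is 2.78 Å long (bond order 0.03), O9-C6 is 1.48 Å long (0.86).

What to look at next is the top of the profile. There the calculation gives a 23.1 kcal/mol barrier in electronic energy above the minimum at the reactant end of the path at B3LYP-D3(BJ)/def2-SVP in the gas phase; a single-point energy on the same geometries puts beside it a 29.7 kcal/mol barrier in electronic energy above the minimum at the reactant end of the path at ωB97M-V/def2-TZVP//B3LYP-D3(BJ)/def2-SVP in the gas phase. On the height of the climb, the blind forecast of 27.0 kcal/mol for the barrier in electronic energy above the minimum at the reactant end of the path at B3LYP-D3(BJ)/def2-SVP in the gas phase came out 3.9 kcal/mol too high.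

Where does this summit lie among the bond changes? The transition state lies at 39% of the stretch of the path in which the bonds change. As for its position, the blind forecast that the transition state would be central does not hold: judged by how far the bond changes have come, the transition state is early.

Beyond the summit the same two distances are again the ones to read, now near the middle of the stretch: 49% into the stretch of the path in which the bonds change, the electronic energy at B3LYP-D3(BJ)/def2-SVP in the gas phase stands at 22.0 kcal/mol above the minimum at the reactant end of the path; C5-C7 is 2.31 Å long (bond order 0.35), O9-C6 is 1.99 Å long (0.32).

How do the two single bonds relate along the way? For the breaking bond, O9-C6 reaches half of its change at 38% of the stretch of the path in which the bonds change, and for the forming bond, C5-C7 reaches half of its change at 59% of that stretch. The sequence of the two: the blind forecast that O9-C6 would change before C5-C7 along the path has the numbers leaning in its favour: they put O9-C6 ahead, though not by enough on every measure for a firm call.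

There remains the shape of the profile from one end to the other. The forecast that the path would run in one stage holds: the path has a single stage.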